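The first reaction as drawn: `C/N=C(/C)N[C:7](O)=[O:3].[H][H]>>C/N=C(/C)N[CH:7](O)[OH:3]`. The second reaction as drawn: `[H]/N=[CH:6]\[C:11]#C.C[C:2](N)=[O:1]>>[H]/N=[CH:6]\[O:1][C@:2](C)(N)[C:11]#C`.

Start with the first reaction and read the left side atom by atom. A methyl group sits on a nitrogen, that nitrogen is double-bonded to a carbon bearing a second methyl group, and then comes a nitrogen with its own hydrogen, which leads to C7. C7 is a carbonyl carbon: it carries a hydroxyl group and the double-bonded O3. That end of the chain is a carbamic acid. The partner is molecular hydrogen, with Ha and Hb as its atoms. No atom in these drawings carries a formal charge.

All the changes sit at the carbonyl end. C7-Hb forms. O3-Ha forms. Ha-Hb breaks, and C7-O3 drops to a single bond. That makes two new bonds and one broken bond. Reading across the arrow, the partner is gone and its atoms are split between C7 and O3. C7 ends with four single bonds: to the chain nitrogen, to the oxygen of the old hydroxyl group, to O3 and to Hb. O3 with Ha is now a second hydroxyl group on C7, and the carbonyl group has vanished from the drawing. The methyl groups and the carbon-nitrogen double bond stand as they did on the left. At the transition state the reacting atoms C7, O3, Ha and Hb form a ring of four atoms.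

All barriers here stand at ωB97M-V/def2-TZVP on geometries from B3LYP-D3(BJ)/def2-SVP in the gas phase; each barrier is counted from the separated molecules. Temperature 298.15 K; zero-point and thermal terms from a frequency calculation at B3LYP-D3(BJ)/def2-SVP. The barrier of the first reaction, kind by kind, in kcal/mol: 75.4 (electronic energy), 76.7 (with zero-point energy), 75.0 (enthalpy), 83.3 (free energy, harmonic, 1 atm), 81.7 (free energy, low modes after Grimme, 1 M).

The second reaction has a different cast. One partner is an imine: a nitrogen bearing a hydrogen is double-bonded to C6, and C6 bears a hydrogen of its own and is joined to C11. C11 is one end of a carbon-carbon triple bond, and the other carbon of that bond ends the chain as a terminal alkyne. The other partner is acetamide, where C2 carries a methyl group, an amino group and the double-bonded O1.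

Here the changes run between heavy atoms. C2-C11 forms. O1-C6 forms. C6-C11 breaks, and C2-O1 drops to a single bond. Again that is two new bonds and one broken bond. Reading across the arrow, the alkyne has left C6 and now sits on C2 with its triple bond intact, while O1 links C2 to C6. C2 ends with four different groups around it: the methyl group, the amino group, the alkyne through C11, and O1. The product is drawn with that centre's configuration specified. The imine survives at C6, now with oxygen where the alkyne stood. At the transition state the reacting atoms C2, O1, C6 and C11 form a ring of four atoms.

The second reaction's barrier in kcal/mol: electronic energy 74.1; with zero-point energy 73.9; enthalpy 73.4; free energy (harmonic, 1 atm) 86.6; free energy (low modes after Grimme, 1 M) 84.5. At 298.15 K a move of the standard state from 1 atm to 1 M takes 1.9 kcal/mol (RT ln 24.46) off both free-energy barriers: two molecules become one saddle point in each reaction. What is left of the last step once the standard state is set aside, +0.3 in the first reaction and -0.2 kcal/mol in the second, is the low modes' treatment after Grimme.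

Side by side, the two drawings share a skeleton of change. Each has a carbonyl group whose carbon and oxygen both gain a new bond, and each carbonyl drops to a single bond. In each, the bond that breaks lies in the partner of the carbonyl compound, and its two ends land on the carbonyl carbon and the carbonyl oxygen. The drawings part at what those ends are. In the first reaction hydrogen atoms arrive, and a new hydroxyl group appears. In the second reaction carbon fragments arrive, and a new link from carbon through oxygen to carbon appears. The surroundings differ as well: a nitrogen chain with its methyl groups around one carbonyl, a methyl group and an amino group around the other. Where the bonds to hydrogen sit in the two drawings is the line to compare along: in the first reaction a hydrogen is among the atoms whose bonds form or break, in the second reaction none is; both start from two molecules and end as one; the two are paired because their electronic barriers lie within 5.0 kcal/mol, their heavy atoms within three, they share no molecule and are not of one class. In electronic energy the first reaction's barrier is the higher by 1.3 kcal/mol; in free energy (low modes after Grimme, 1 M) the second reaction's is, by 2.8 kcal/mol: the order has turned round. Step by step, the first reaction's barrier less the second's changes by +1.5 with zero-point energy, by -1.2 on the way to enthalpy, by -4.9 on the way to free energy and by +0.5 kcal/mol in the last step; a plus raises the first reaction's barrier against the second's. The largest of the four parts is that of the step to free energy; that step leads in 42 of every 100 pairs of this kind (a hydrogen at the changing bonds in one reaction alone; both from two molecules to one) chosen as this one is, computed alike, in which one step leads at all; the parts of the step to free energy and of zero-point energy have opposite signs. From enthalpy to free energy (harmonic, 1 atm) the second reaction's barrier shifts by +13.2 and the first reaction's by +8.3 kcal/mol; 4.9 kcal/mol lies between the two steps, and the higher one is the second reaction's. The first reaction's step from enthalpy to free energy (harmonic, 1 atm), +8.3 kcal/mol, by its parts: +8.3 from translation, +0.9 from rotation, -0.9 kcal/mol from vibrations. Of the second reaction's step of +13.2 kcal/mol from enthalpy to free energy (harmonic, 1 atm), translation gives +10.7, rotation +5.6, the vibrations -3.1 kcal/mol. From the motion of whole molecules (translation and rotation) come 7.1 kcal/mol between the two steps, and 2.2 kcal/mol of that is taken back by the vibrations; in 82 of 100 pairs of this kind in which this step leads the larger of the two differences comes from the motion of whole molecules. In this pair the two zero-point steps stand the other way round; in 67 of 100 pairs of this kind the zero-point step is the lower where a hydrogen is among the atoms whose bonds form or break; this share is counted over all pairs of the kind, and asks only which zero-point step is the lower.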